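Study notes, this pair: `[CH:1]#[CH:9].COC(=O)c1ccc([S:6][OH:4])cc1>>COC(=O)c1ccc([S@:6]([CH:9]=[CH2:1])=[O:4])cc1` and `[CH:1]#[CH:9].C1CC([S:6][OH:4])C1>>C1CC([S@:6]([CH:9]=[CH2:1])=[O:4])C1`.

One class holds both reactions shown: taken from left to right as drawn, either one is a syn addition of a sulfenic acid to an alkyne over five centres, giving the vinyl sulfoxide.

One change separates the two drawings: the group on S6. In the 4-(methoxycarbonyl)phenyl member it is a benzene ring with a methyl ester on the ring carbon opposite the one bonded to S6; in the cyclobutyl member it is a four-membered carbon ring, bonded to S6 through one of its ring carbons. The left-hand side of each reaction has two molecules: ethyne, with atoms C1 and C9, and the sulfenic acid, where S6 bears O4 and O4 bears H4. The right-hand side has one molecule, the vinyl sulfoxide, where S6 carries the group, O4 and C9. The bond changes are the same in both reactions. Two bonds are new on the right-hand side: C1-H4 and C9-S6. O4-H4 is gone. C1-C9 is a triple bond on the left-hand side and a double bond on the right-hand side. The sulfur-oxygen bond is drawn single on the left-hand side and double on the right-hand side. On both sides the varied group is attached directly to S6, itself an atom whose bonds change; the ester of the 4-(methoxycarbonyl)phenyl member lies further off, across the ring.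

The level B3LYP-D3(BJ)/def2-SVP and electronic energy are common to the four reaction energies; for both members the reaction energy is taken between the separate, relaxed molecules of the two sides, right-hand side less left-hand side; the structures of reactants and products were optimised once, in the gas phase, and both media use them; lower means more negative or less positive, and a lower member is named only where the two differ by more than 1.0 kcal/mol.

For the reaction energy in the gas phase the calculation returns -25.2 kcal/mol for the 4-(methoxycarbonyl)phenyl member and -29.4 kcal/mol for the cyclobutyl member: the cyclobutyl member is lower in reaction energy by 4.2 kcal/mol.

In a conductor-like polarizable continuum model of toluene the reaction energy of the 4-(methoxycarbonyl)phenyl member is -23.9 kcal/mol and that of the cyclobutyl member -28.5 kcal/mol; the difference comes to 4.6 kcal/mol, and the lower value belongs to the cyclobutyl member.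

Subtracting the 4-(methoxycarbonyl)phenyl member's reaction energy from the cyclobutyl member's gives the energy of a formal exchange: the cyclobutyl member's reaction forwards, the 4-(methoxycarbonyl)phenyl member's backwards.

The step from the gas phase to the conductor-like model of toluene changes the reaction energy of the 4-(methoxycarbonyl)phenyl member by +1.3 kcal/mol and that of the cyclobutyl member by +0.9 kcal/mol; the difference between the two changes by 0.4 kcal/mol, from -4.2 kcal/mol to -4.6 kcal/mol.

Within the class (217 counted pairs from 172 reactions), this change of medium shifts a reaction energy by 0.5 kcal/mol and the difference within a pair by 0.3 kcal/mol, median sizes; in eight pairs out of ten the difference changes by at most 0.5 kcal/mol; a lower member is named in the gas phase in 144 pairs; in the conductor-like model of toluene that member stays lower in 137, gives way in none, and the call is too close in 7; this pair was itself counted.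

For one more pair from the class, carry the difference in the gas phase over unchanged; eight times out of ten the difference in the conductor-like model of toluene lies within 0.5 kcal/mol of that; the lower member stays the lower in 137 of 144 pairs that can be ranked; single reaction energies are shifted more, but less than twice as much: 0.5 kcal/mol against 0.3 kcal/mol in the median; agreement between the two settings is counted; the accuracy of the continuum model is a separate matter.

This pair: a change of 0.4 kcal/mol in the difference, within the 0.5 kcal/mol that covers eight pairs in ten; in the gas phase as in the conductor-like model of toluene, the lower reaction energy belongs to the cyclobutyl member.

How often such an estimate holds was counted on some computed cases of the class; for further cases it may hold less often.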